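`[cH:1]1n(C(=O)C)c2[c:2]([cH:5]c(OCCC)cc2)[c:9]1-[c:3]1[cH:10]ccc[c:6]1S(=[O:4])(C)=O`

An indole ring system and a separate benzene ring make up this molecule, and a single bond joins C9, in the nitrogen-bearing ring of the indole, to C3 of the benzene ring. You asked what it takes to swing that benzene ring around its link, so start from the drawing: `[cH:1]1n(C(=O)C)c2[c:2]([cH:5]c(OCCC)cc2)[c:9]1-[c:3]1[cH:10]ccc[c:6]1S(=[O:4])(C)=O`. The source of the energies and structures is the neural network potential OrbMol v2. The indole nitrogen carries an acetyl group, and the indole's carbocyclic ring carries a propoxy chain on an oxygen, both of them well away from the link. No bond forms or breaks: this is the passage of two joined aromatic rings through a common plane. Next to the axis, C2 belongs to a fused ring, C1 bears a hydrogen, C6 bears a sulfonyl group and C10 bears a hydrogen. Now look at the atoms that stick out from those neighbours. H5 sits on the carbon bonded to C2, H1 sits on C1, H10 sits on C10, and O4 is one of the oxygens on the sulfur attached to C6, whose sulfur also holds a methyl group.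

What does the drawing leave open? How far do the rings turn from each other at rest? Which atoms meet when they pass through a common plane, and how tight do those contacts become? Does the link itself or the angle beside it give way? What does the passage cost, and do the two ends differ in energy?

Take the shape first. At the saddle point C2 faces C10 and C1 faces C6. The twist about C9-C3 reads 0° in the transition state, against about 50° in the first minimum and about 50° in the second minimum. At the transition state the dihedral angle C2-C9-C3-C6 comes to 180°. Where C2 passes C10, H5···H10 closes to 1.70 Å in the transition structure. Where C1 passes C6, H1···O4 closes to 2.26 Å at the saddle point. The angle C9-C3-C6 is 124° in the first minimum, 128° at the transition state and 124° in the second minimum. At the saddle point C9-C3 is 1.48 Å; it is 1.47 Å in the first minimum and 1.47 Å in the second minimum.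

Next, a word on the source of the energies. The potential approximates ωB97M-V in def2-TZVPD. Here are the values for this turn. Numbers mean gas-phase electronic energy, measured from the starting form. Swinging the benzene ring through takes a climb of 8.2 kcal/mol to the saddle point. The path began from one initial conformer. The end lies at 0.1 kcal/mol against the start, which counts as level. That covers the route we followed, with C2 passing C10. A second flat form, C2 beside C6, was left out.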